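`CCN[C:5](=O)[O:7][CH3:8]`

Which of the bonds C5-H8, C8-H8 and C5-O7 have to be made and which broken in `CCN[C:5](=O)[O:7][CH3:8]>>CCN[CH:5]=O.[O:7]=[CH2:8]`, and how high is the barrier of this step in two kinds of calculation? The bonds that change in this step: a carbon-hydrogen bond forms, a carbon-hydrogen bond breaks, a carbon-oxygen bond breaks and a carbon-oxygen single bond becomes a double bond; the members of its class, steps that start from one molecule, drawn from two public data sets and recomputed here, share this pattern. For the class it counts which bonds change and which of them share an atom, nothing else in the molecule; no member has more than 9 non-hydrogen atoms.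

The reactant `CCN[C:5](=O)[O:7][CH3:8]` is a carbamate, the methyl ester of ethylcarbamic acid, one molecule with no formal charge on any atom. C5 is its carbonyl carbon, and it bears a doubly bonded oxygen, the nitrogen and O7. The nitrogen carries one hydrogen and the ethyl group. O7 is the ester oxygen, bonded to C5 and to the methyl carbon C8. C8 bears three hydrogens, and H8 is one of them. C5 and C8 are joined only through O7 in the reactant. In this step C5-H8 forms, C8-H8 and C5-O7 break, and O7-C8 rises to a double bond. At the saddle point C5, O7, C8 and H8 form a ring of four atoms. One molecule gives two: `CCN[CH:5]=O`, ethylformamide, in which C5 now bears the former H8 in place of O7, and `[CH2:8]=[O:7]`, formaldehyde, in which C8 bears two hydrogens and a double bond to O7.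

Counted from the minimum at the reactant end of the path: electronic energies, gas phase, geometries from B3LYP-D3(BJ)/def2-SVP throughout. Between B3LYP-D3(BJ)/def2-SVP and ωB97M-V/def2-TZVP this step's barrier moves by +1.1 kcal/mol: from 92.2 kcal/mol to 93.3 kcal/mol. Eight of ten of the 64 steps of its class computed alike show a move between +1.3 kcal/mol and +4.9 kcal/mol, with a median of +2.5 kcal/mol: this step lies under the lower end of that span. For a next step computed alike expect the barrier at ωB97M-V/def2-TZVP within 2.4 kcal/mol of its barrier at B3LYP-D3(BJ)/def2-SVP plus the class's median: of the steps counted, eight of ten or more bear that out. Taken as it is, this step's barrier at B3LYP-D3(BJ)/def2-SVP misses the one at ωB97M-V/def2-TZVP by 1.1 kcal/mol; with the median added it reads 94.7 kcal/mol and misses by 1.4 kcal/mol: within the allowance; here the barrier at B3LYP-D3(BJ)/def2-SVP taken as it is lies nearer than the sum; that allowance is the span's longer side from the median: a step can lie beyond the end nearer the median and within the allowance. The 64 steps counted include this step.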